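`COC(=O)[C:5]1=[C:3](C#N)[C@H:7]2O[C@@H:9]1[CH:6]=[CH:4]2`

Bonds to break, reading left to right: C7-C3 and C9-C5, in `COC(=O)[C:5]1=[C:3](C#N)[C@H:7]2O[C@@H:9]1[CH:6]=[CH:4]2>>COC(=O)[C:5]#[C:3]C#N.o1[cH:7][cH:4][cH:6][cH:9]1`. The step drawn here, read from left to right, is a retro-Diels-Alder loss of an alkyne from a 7-oxanorbornadiene to a furan. Notes on the left side: it is one bicyclic molecule, a six-membered carbocycle spanned by a bridging oxygen. The carbocycle runs C3, C5, C9, C6, C4, C7, and the oxygen is bonded to C7 and C9. C3 and C5 share a double bond, and C4 and C6 share another. C3 carries the cyano group and C5 the methyl ester group. C4, C6, C7 and C9 each carry one hydrogen. The right side has two molecules. One is an open chain with the cyano group on C3 and the methyl ester group on C5, and C5-C3 rises to a triple bond there. The other is furan, a five-membered ring of one oxygen and four carbons, each carbon with its hydrogen. C7 and C9 are the furan carbons bonded to oxygen. No bond on the right joins two atoms that are unconnected on the left. In the Kekulé drawing of furan, C7-C4 rises to a double bond, C6-C9 rises to a double bond, and C4-C6 drops to a single bond. All energies are electronic energies in the gas phase; the two levels differ in how the energy is computed, not in the structures: the geometries are those of B3LYP-D3(BJ)/def2-SVP; each reaction energy is taken between the separate, relaxed molecules of the two sides. For this step the calculation gives a reaction energy of 19.4 kcal/mol at M06-2X/def2-TZVP and of 24.2 kcal/mol at ωB97M-V/def2-TZVP: a shift of +4.8 kcal/mol. Among the 242 steps counted for this class, the shift has its median at +4.5 kcal/mol; +3.7 kcal/mol to +5.5 kcal/mol holds eight of ten; among those counted, this step lies inside that span. As to a further step of the class, the reaction energy at ωB97M-V/def2-TZVP is estimated as the one at M06-2X/def2-TZVP plus 4.5 kcal/mol, with a margin of 1.0 kcal/mol, that span's farthest reach from its median; it is the shift's spread that the margin measures: how near either level comes to the true value is another matter. For this step the rule yields 19.4 kcal/mol plus 4.5 kcal/mol, that is 23.9 kcal/mol; the value computed at ωB97M-V/def2-TZVP is 24.2 kcal/mol; the difference, 0.3 kcal/mol, is inside the margin.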